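`CC[S-:4].COC[CH2:3][Br:1]`

The forecaster thought at once of a displacement at a primary carbon. It reasoned that the sulfur would approach C3 from the side away from the bromine. It pictured the leaving group departing in the same motion.

What the drawn structures show is this. The anion `CC[S-:4]` carries its formal negative charge on sulfur, S4. The bromide `COC[CH2:3][Br:1]` has its bromine, Br1, on a methylene carbon, C3, and the neighbouring carbon bears a methoxy group. On the product side stand the thioether `CC[S:4][CH2:3]COC` and free bromide `[Br-:1]`. The S4-C3 bond forms. The C3-Br1 bond breaks. For the names used below, partner A is `CC[S-:4]`, which bears S4, and partner B is `COC[CH2:3][Br:1]`, which bears Br1 and C3.

How high would the barrier be? The forecaster reasoned that a soft, polarizable nucleophile and a soft leaving group should be well paired. It argued that the negative charge would be spread over a big atom, so that freeing it from the medium should cost less. It thought that the medium would also steady the charge growing on the departing bromine. The methoxy oxygen was expected to stay out of the event.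

How long would the two partial bonds be? The forecaster reasoned that sulfur makes long bonds, so that the partial S4-C3 contact should be stretched beyond an ordinary single bond. It expected the C3-Br1 bond to be stretched as well.

Where along the way would the transition state lie? The forecaster thought that a strong nucleophile and a good leaving group should release energy. It judged that bond order would be shared with both partners, so that the saddle point should be called central.

Now the geometry of the optimised saddle point, beginning with the bond to sulfur. It shows an S4-C3 distance of 2.72 Å at the transition state, against an S4-C3 distance of 1.84 Å at the product end of the path. On this length, the blind forecast of 2.52 Å for S4-C3 at the transition state came out 0.20 Å too short.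

The bond to bromine comes next. The calculation starts from a C3-Br1 distance of 1.98 Å at the reactant end of the path and arrives at a C3-Br1 distance of 2.39 Å at the transition state. The forecast of 2.32 Å for C3-Br1 came out 0.07 Å too short, which counts as a hit. The three reacting atoms make an angle S4-C3-Br1 of 158° at the transition state.

The energy needs its conventions: energies are given in electronic energy at B3LYP-D3(BJ)/def2-TZVP//B3LYP-D3(BJ)/ma-def2-SVP (with p functions on hydrogen) in a conductor-like polarizable continuum model of acetonitrile, unless something else is named, and a barrier is counted from the separated molecules; the geometries were optimised in that medium too. What each molecule pays to reach the saddle-point shape is told by two numbers: the electronic distortion energy of partner B at B3LYP-D3(BJ)/ma-def2-SVP (with p functions on hydrogen) in a conductor-like polarizable continuum model of acetonitrile, 15.0 kcal/mol, is larger than that of partner A, 0.1 kcal/mol. Set against these costs, the 0.1 kcal/mol of electronic energy to distort partner A, the 15.0 kcal/mol of electronic energy to distort partner B and the electronic interaction energy of -8.4 kcal/mol between them add up to the barrier of 6.7 kcal/mol in electronic energy above the separated molecules at B3LYP-D3(BJ)/ma-def2-SVP (with p functions on hydrogen) in a conductor-like polarizable continuum model of acetonitrile. With the bigger basis set for the energy, the climb comes out as a barrier in electronic energy above the separated molecules at B3LYP-D3(BJ)/def2-TZVP//B3LYP-D3(BJ)/ma-def2-SVP (with p functions on hydrogen) in a conductor-like polarizable continuum model of acetonitrile that comes to 5.1 kcal/mol. As for the height, the blind forecast of 13.0 kcal/mol for the barrier in electronic energy above the separated molecules at B3LYP-D3(BJ)/def2-TZVP//B3LYP-D3(BJ)/ma-def2-SVP (with p functions on hydrogen) in a conductor-like polarizable continuum model of acetonitrile came out 7.9 kcal/mol too high. For the whole step the calculation finds a reaction energy of -39.7 kcal/mol in electronic energy between the separate, relaxed molecules of the two sides at B3LYP-D3(BJ)/def2-TZVP//B3LYP-D3(BJ)/ma-def2-SVP (with p functions on hydrogen) in a conductor-like polarizable continuum model of acetonitrile.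

How far have the bonds come at the saddle point? For what follows, charges are IAO charges and bond orders are Wiberg bond orders in the IAO basis, at B3LYP-D3(BJ)/ma-def2-SVP (with p functions on hydrogen). The computed structure has S4-C3 with a bond order of 0.33 at the transition state and C3-Br1 with a bond order of 0.54. In terms of progress, S4-C3 has covered 32% of the way to its product bond order, and C3-Br1 has covered 44% of the way to its product bond order. The charges can be followed atom by atom. Sulfur goes from a charge of -0.90 e on S4 at the reactant end of the path to a charge of -0.66 e on S4 at the transition state. Bromine goes from a charge of -0.14 e on Br1 at the reactant end of the path to a charge of -0.55 e on Br1 at the transition state. In the mean, on average the two forming and breaking bonds stand at 38% of their change in bond order. Regarding the place of the saddle point, the blind forecast that the transition state would be central does not hold: this is an early transition state.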